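Two drawn structures differ in one group. The first, `C[C:10](=[CH:4][CH-:9][N+:1](c1ccc([N+](=O)[O-])cc1)=[CH2:8])[CH3:3]`, carries a 4-nitrophenyl group on N1, and the second, `CC(C)C[N+:1](=[CH2:8])[CH-:9][CH:4]=[C:10](C)[CH3:3]`, carries an isobutyl group on the same atom. In both, N1 also bears the methylene end C8 and the chain that runs through C9 and C4 to C10, where the methyl carbon C3 sits.

The step in the 4-nitrophenyl member is drawn as `C[C:10](=[CH:4][CH-:9][N+:1](c1ccc([N+](=O)[O-])cc1)=[CH2:8])[CH3:3]>>C[C:10](/[CH:4]=[CH:9]\[N:1](c1ccc([N+](=O)[O-])cc1)[CH3:8])=[CH2:3]`. H3 moves from one end of the molecule to the other: H3-C8 forms and H3-C3 breaks. The isobutyl member is drawn with the same change. The varied group sits on N1, right next to C8, the atom that gains H3, and C3 lies at the other end of the chain. What does a change at N1 do to the barrier, and what does it do to the two bonds of H3?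

Take the barrier first. Unless something else is named, barriers are counted from the reactant at its lowest located minimum and given in electronic energy, in the gas phase, at ωB97M-V/def2-TZVP//B3LYP-D3(BJ)/def2-SVP. In the calculation, going from the 4-nitrophenyl member to the isobutyl member raises the barrier in electronic energy above the reactant at its lowest located minimum at ωB97M-V/def2-TZVP//B3LYP-D3(BJ)/def2-SVP in the gas phase by 4.1 kcal/mol, from 5.6 kcal/mol to 9.7 kcal/mol. Beside this pair comes a second pair for the same step: the barrier in electronic energy above the reactant at its lowest located minimum at B3LYP-D3(BJ)/def2-SVP in the gas phase for the 4-nitrophenyl member, 3.6 kcal/mol, is lower than that for the isobutyl member, 7.3 kcal/mol.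

Now the transition states. The bond orders are of Wiberg's kind, in the IAO basis and the charges are IAO charges, at B3LYP-D3(BJ)/def2-SVP. Where on the path do they stand? The transition state is early in both members.

C8 stands next to the changed group. The bond to ask about now is H3-C8. How long is it in each member? H3-C8 at the transition state of the 4-nitrophenyl member, 1.58 Å, is longer than that bond at the transition state of the isobutyl member, 1.52 Å.

Then the bond at the other end of the transfer: how long is H3-C3? H3-C3 at the transition state of the isobutyl member, 1.28 Å, is longer than that bond at the transition state of the 4-nitrophenyl member, 1.24 Å.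

Within one member, how do the two bonds compare in progress? At the transition state of the 4-nitrophenyl member, H3-C3 and H3-C8 are about equally far along, and H3-C3 and H3-C8 are about equally far along at the transition state of the isobutyl member.

What charge sits on the three atoms of the transfer? The two members are about the same in the charge on H3, the charge on C3 and the charge on C8, all at the transition state.

Where does the step end? Both products, as drawn, carry C8 as a methyl group on N1. C3-C10 rises to a double bond, C4-C9 rises to a double bond, C10-C4 drops to a single bond and N1-C8 drops to a single bond. The reaction energy in electronic energy between the reactant and the product, each at its lowest located minimum at ωB97M-V/def2-TZVP//B3LYP-D3(BJ)/def2-SVP in the gas phase for the isobutyl member, -23.5 kcal/mol, is higher than that for the 4-nitrophenyl member, -33.2 kcal/mol.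

And the H3-C8 distance at the transition state, side by side with the barrier?

In this pair the lower barrier in electronic energy above the reactant at its lowest located minimum at ωB97M-V/def2-TZVP//B3LYP-D3(BJ)/def2-SVP in the gas phase goes with the longer H3-C8 distance at the transition state.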